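`CC/[CH:8]=[N+:2](/C)[CH2-:1].C[C:5]#[C:7]C=O`

Five atoms stand in the ring in which the bonds change: C8, N2 and C1 from one partner, C5 and C7 from the other. The reaction as drawn is `CC/[CH:8]=[N+:2](/C)[CH2-:1].C[C:5]#[C:7]C=O>>CC[C@@H:8]1[N:2](C)[CH2:1][C:7](C=O)=[C:5]1C`. As drawn, from left to right, this step is a 1,3-dipolar cycloaddition of an azomethine ylide to an alkyne.

Take the partners atom by atom. In `[CH2-:1]/[N+:2](C)=[CH:8]\CC`, N2 bears a methyl group and the positive formal charge; it is joined by a double bond to C8, which bears an ethyl group, and by a single bond to C1, a methylene end with the negative formal charge. In `C[C:5]#[C:7]C=O`, C5 bears a methyl group, C7 bears the aldehyde group, and a triple bond joins the two.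

The product as drawn is a ring of five atoms in which N2 keeps its methyl group. Two bonds form, C8-C5 and C1-C7. C8-N2 drops to a single bond. C5 and C7 stay joined in the product, by a double bond with the methyl group at one end and the aldehyde group at the other. What the drawing leaves open comes up one question at a time.

For what follows, unless the sentence names something else, read every energy as electronic energy at B3LYP-D3(BJ)/def2-SVP in the gas phase and every barrier as measured from the complex of the two partners. Bond orders are Wiberg bond orders in the IAO basis. The pairs of atoms to watch are C8 with C5 and C1 with C7. 1% into the stretch of the path in which the bonds change, the electronic energy at B3LYP-D3(BJ)/def2-SVP in the gas phase stands at 1.1 kcal/mol above the complex of the two partners; C8-C5 is 2.60 Å long (bond order 0.12), C1-C7 is 2.86 Å long (0.05).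

Where does the transition state lie? The transition state comes at 14% of the stretch of the path in which the bonds change.

How high does it stand? The calculation gives a 1.9 kcal/mol barrier at B3LYP-D3(BJ)/def2-SVP in the gas phase, in electronic energy, above the complex of the two partners. Beside it stands a 2.8 kcal/mol barrier at ωB97M-V/def2-TZVP//B3LYP-D3(BJ)/def2-SVP in the gas phase, in electronic energy, above the complex of the two partners.

How far have the forming bonds changed at the transition state? At the transition state the two forming bonds stand, on average, at 15% of their change in bond order; under 40% counts as early and over 60% as late, so it is early; the per cent of the stretch measures something else, the place on the way.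

Do the two new bonds change together or one after the other? Along the path C1-C7 lags behind C8-C5. In the calculation, C8-C5 reaches half of its change at 28% of the stretch of the path in which the bonds change, and C1-C7 reaches half of its change at 58% of that stretch. Along the path the bonds change in one stage.

Back to C8-C5 and C1-C7, the two bonds of the ring that are new. 100% into the stretch of the path in which the bonds change, the electronic energy at B3LYP-D3(BJ)/def2-SVP in the gas phase stands at 55.8 kcal/mol below the complex of the two partners; C8-C5 is 1.54 Å long (bond order 0.96), C1-C7 is 1.54 Å long (0.95).

The point at 100% of that stretch is not the path's end: its energy stands 19.9 kcal/mol above the minimum at the product end of the path. The calculation finds a reaction energy of -75.7 kcal/mol at B3LYP-D3(BJ)/def2-SVP in the gas phase, in electronic energy, between the minima at the two ends of the path.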